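Seeing `c1(/[CH:9]=[CH:5]/[C:8](=O)/C(C)=C/c2ccc(OC)cc2)c(Cl)cccc1Cl.C[S-:3]>>c1c(ccc(OC)c1)/C=C(/[C:8](=[CH:5]\[C@H:9]([S:3]C)c1c(Cl)cccc1Cl)[O-])C`, the forecaster thought that the soft, negatively charged sulfur of the methanethiolate would attack C9. It reasoned that charge would flow through C5 and C8 onto the oxygen to give an enolate. The forecaster was shown the drawings, the changing bonds, the method and what was asked, but no number.

The drawing shows a conjugate addition of a thiolate to an unsaturated carbonyl compound.

As drawn, C9-S3 forms, C5-C9 drops to a single bond, C8-C5 rises to a double bond and the carbonyl bond from C8 to oxygen drops to a single bond.

How high should the barrier be? The forecaster reasoned that the bare thiolate would be a strong nucleophile in the gas phase, and that this should make the addition easy. It pictured the anion bound to the polarised hydrogens of the substrate before reaction. It expected part of that binding to be lost at the transition state, which would leave a real, positive barrier.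

What should the substrate add to this? The forecaster judged that the methoxyphenyl arm would donate into the carbonyl and make it slightly less electrophilic. It reasoned that the inductive pull of the two ortho chlorines would make C9 more electrophilic. It expected their lone pairs to repel the incoming anion and raise the barrier somewhat.

How long should the forming bond be? The forecaster expected C9-S3 to be long at the saddle point compared with its final length. It reasoned that the large radius of sulfur and the diffuse anion would point that way.

Both geometries and energies come from OrbMol v2, a neural network potential. The potential mimics ωB97M-V with def2-TZVPD. A small network taught on related steps at the potential's target DFT level corrected geometries and energies alike. Gas-phase electronic energy is meant, counted from the partners' complex.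

How high is the barrier, then? For sulfur attacking C9 the calculation shows an activation barrier of 4.7 kcal/mol. The blind forecast of 7.0 kcal/mol for the barrier lies 2.3 kcal/mol over the calculated value. Only one starting arrangement and conformer of the partners was followed.

What of the product, with sulfur bonded to C9 and the negative charge on oxygen? The addition comes out with a 1.8 kcal/mol reaction energy, from one end of the path to the other.

How far have the bonds changed at the transition state? Bond orders (Wiberg) and charges stem from GFN2-xTB. The optimised structure has a bond order of 0.36 for C9-S3 in the transition state, with a bond order of 1.46 for C5-C9 and a bond order of 1.20 for C8-C5.

Where does the charge stand? The substrate has taken up electron density at the saddle point, and the methanethiolate has given up electron density at the transition state.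

The last question is the length of the forming bond. The calculation sets a C9-S3 distance of 1.94 Å at the path's end beside a C9-S3 length of 2.42 Å at the saddle point. The guess of 2.45 Å for C9-S3 is 0.03 Å longer than the calculated value. In one direction, forward or back, the barrier lies near the method's error. The saddle point lies below the separated partners.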